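Which bonds have to be made, and which broken, in `C[C:6]#[N+:8][N-:2][C:7](c1ccccc1Cl)=[CH2:3]>>C[C:6]1=[N:8][N:2]=[C:7](c2ccccc2Cl)[CH2:3]1`? As drawn, from left to right, this step is a 1,5-electrocyclisation of an N-vinyl nitrile imine.

One bond has to be made: C6-C3, which joins the two ends of the reacting chain. No bond is drawn as broken. The other changes are changes of drawn bond order: C6-N8 drops to a double bond, C7-C3 drops to a single bond, and N2-C7 rises to a double bond. The nitrogen-nitrogen link is drawn single on both sides.

What is the reactant? It is an open chain of five atoms in a row: C6, N8, N2, C7 and C3. C6 is triply bonded to N8, N8 is singly bonded to N2, N2 is singly bonded to C7, and C7 is doubly bonded to C3. The molecule is neutral overall, with a formal positive charge on N8 and a formal negative charge on the adjacent N2.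

What sits at the reacting atoms? C6 carries a methyl group. C3 is a methylene end with two hydrogens. C7 carries an aryl group, a benzene ring with one chlorine on the ring carbon next to the one bonded to C7. N2 and N8 carry no substituent. No hydrogen changes its atom in this step.

What is new in the product? It is a ring of five atoms, closed by C6-C3, with no formal charge on N2 or N8. C3 is now a ring methylene between C6 and C7. C6 keeps its methyl group and C7 its aryl group, and each now has a double bond to a ring nitrogen.

Electronic energies in the gas phase, barriers from the reactant at its lowest located minimum; both levels on geometries from B3LYP-D3(BJ)/def2-SVP. At M06-2X/def2-TZVP this step's barrier is 17.3 kcal/mol, at ωB97M-V/def2-TZVP 13.4 kcal/mol: a move by -3.9 kcal/mol. The 100 steps of its class computed alike show -4.1 kcal/mol in the median for that change, eight of ten between -5.1 kcal/mol and -3.7 kcal/mol: this step lies inside that span. For a next step of this class computed alike: add the class's median to the barrier at M06-2X/def2-TZVP and allow for 1.0 kcal/mol: in eight of ten or more of these steps the sum lay that near the barrier at ωB97M-V/def2-TZVP. For this step too the sum came within the allowance: 13.2 kcal/mol, 0.2 kcal/mol from its barrier at ωB97M-V/def2-TZVP; with nothing added the two barriers lie 3.9 kcal/mol apart; this step is itself among the 100 steps counted.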